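`CCC[C:8]#[N+:2][S-:9].c1cc([C:4]#[CH:6])ccn1`

As drawn, a propyl chain sits on C8 of `CCC[C:8]#[N+:2][S-:9]`, and a pyridine ring sits on C4 of `c1cc([C:4]#[CH:6])ccn1`, joined through the ring carbon opposite the ring nitrogen. The whole step is `CCC[C:8]#[N+:2][S-:9].c1cc([C:4]#[CH:6])ccn1>>CCC[c:8]1[n:2][s:9][c:4](-c2ccncc2)[cH:6]1`. The step drawn here, read from left to right, is a 1,3-dipolar cycloaddition of a nitrile sulfide to an alkyne.

The nitrile sulfide offers three reacting atoms in a row, C8, N2 and S9. C8 is triply bonded to N2, which carries a formal positive charge, and N2 is singly bonded to S9, which carries a formal negative charge. The molecule is neutral overall. The propyl chain is the one substituent at this end of the molecule, and S9 bears no substituent at all. In the alkyne, C4 and C6 are the two ends of a terminal triple bond. C6 bears one hydrogen, and C4 bears the pyridine ring. The ring nitrogen of the pyridine stands apart from the reacting atoms, as does every atom of the propyl chain.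

Two bonds form. C8-C6 joins the nitrile carbon to the terminal alkyne carbon, and S9-C4 joins the sulfur to the alkyne carbon that carries the pyridine ring. C8-N2 and C6-C4, each triple as drawn in its reactant, become ring bonds and are no longer drawn triple. The nitrogen-sulfur bond stays in place. The product `CCC[c:8]1[cH:6][c:4](-c2ccncc2)[s:9][n:2]1` has a new five-membered ring of C8, N2, S9, C4 and C6, with no formal charges. In it, C8 keeps the propyl chain, C4 keeps the pyridine ring and now bears S9, and C6 keeps its hydrogen.

On geometries from B3LYP-D3(BJ)/def2-SVP throughout: electronic energies in the gas phase, with barriers from the separated molecules. This step's barrier is 5.3 kcal/mol at B3LYP-D3(BJ)/def2-SVP and 7.9 kcal/mol at B3LYP-D3(BJ)/def2-TZVP: it moves by +2.6 kcal/mol. For that change the class's median is +2.4 kcal/mol over 298 steps computed alike; eight of ten lie between +1.8 kcal/mol and +3.4 kcal/mol; this step lies inside that span. A next step of this class computed alike: its barrier at B3LYP-D3(BJ)/def2-SVP plus the class's median, give or take 1.0 kcal/mol, is what to expect at B3LYP-D3(BJ)/def2-TZVP: it held in eight of ten or more of these steps. For this step the sum is 7.7 kcal/mol and the barrier at B3LYP-D3(BJ)/def2-TZVP 7.9 kcal/mol: 0.2 kcal/mol apart, within the allowance.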